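`N[C:4](N)([CH:6]=O)[CH3:5]`

The reactant has a crowded centre at C4: that carbon bears two amino groups, the methyl carbon C5 and the formyl carbon C6. The reaction as drawn is `N[C:4](N)([CH:6]=O)[CH3:5]>>N[C:4](N)=[CH2:5].O=[CH2:6]`. H5 is one of the three hydrogens of the methyl group, and it moves from C5 to C6. C6 keeps its oxygen and its own hydrogen, takes up H5 and leaves as `[CH2:6]=O`. C4 keeps both amino groups and stays in `[CH2:5]=[C:4](N)N`, where C5 is a methylene end. One bond forms, C6-H5. Two bonds break, C5-H5 and C4-C6. C4-C5 rises to a double bond. At the transition state the reacting atoms make up a ring of four atoms.

From these structures one would expect the two amino groups to be decisive, with C4 able to carry positive charge. The forecaster reasoned that C4-C6 would therefore stretch and polarize, leaving a formyl-like C6 that could accept a hydride-like hydrogen from C5, but it mistook the polarity of that transfer: a positive C4 would leave C6 anion-like, suited to accept a proton. It reasoned that C4-C6 would lengthen and weaken first and that only then would H5 leave C5 and attach to C6. The forecaster pictured this as a path in two stages through a single transition state. Within the hydrogen transfer, C5-H5 was expected to stretch noticeably before C6-H5 acquired real bonding character. The forecaster judged that a largely broken C4-C6 bond beside a hydrogen still in flight would give a central transition state. The forecaster concluded that donor stabilization would make that structure less product-like than a pure four-center shift. The forecaster argued that the hydrogen could reach C6 only with severe angle compression at C4 and C5. It expected this four-membered arrangement to govern the barrier despite the amino groups.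

The path can now be followed from the reactant end. In what comes next, the level is B3LYP-D3(BJ)/def2-SVP in the gas phase and the energies are given in electronic energy, unless something else is named; a barrier is counted from the minimum at the reactant end of the path. Throughout, by bond order is meant the Wiberg bond order in the IAO basis.

Where on the path does the saddle point stand? In the calculation, the transition state lies at 46% of the stretch of the path in which the bonds change. The blind forecast that the transition state would be central holds: judged by how far the bond changes have come, the transition state is central.

Close to the top, the things to look at are where H5 stands between C5 and C6 and what bond order remains in C4-C6. 48% into the stretch of the path in which the bonds change, the electronic energy at B3LYP-D3(BJ)/def2-SVP in the gas phase stands at 75.5 kcal/mol above the minimum at the reactant end of the path; C6-H5 is 1.23 Å long (bond order 0.62), C5-H5 is 1.60 Å long (0.23), C4-C6 is 1.78 Å long (0.56).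

How high is the climb? It comes out as a barrier in electronic energy above the minimum at the reactant end of the path at B3LYP-D3(BJ)/def2-SVP in the gas phase that comes to 75.7 kcal/mol. Beside it stands a barrier in electronic energy above the minimum at the reactant end of the path at ωB97M-V/def2-TZVP//B3LYP-D3(BJ)/def2-SVP in the gas phase that comes to 77.6 kcal/mol. On the height of the climb, the blind forecast of 52.0 kcal/mol for the barrier in electronic energy above the minimum at the reactant end of the path at B3LYP-D3(BJ)/def2-SVP in the gas phase was 23.7 kcal/mol too low.

Do the bonds change together or one after the other? Each of the three bonds that break or form can be placed on the path by the point at which its bond order has gone through the middle of its change. C6-H5 is half changed at 40% of the stretch of the path in which the bonds change, C5-H5 is half changed at 37% of that stretch, and C4-C6 is half changed at 55% of that stretch. Along the path C6-H5 changes before C4-C6, and along the path C5-H5 changes before C4-C6. The blind forecast that C4-C6 would weaken before H5 moved therefore does not hold. The blind forecast that the path would run in two stages does not hold: along the path the bonds change in one stage. For the two bonds to H5, the forecast that C5-H5 would change before C6-H5 along the path stays open: the calculation does not settle it.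

The next place to look lies near the edge of that stretch. The questions there stay the same: how long the two bonds to H5 are, and what bond order remains in C4-C6. 96% into the stretch of the path in which the bonds change, the electronic energy at B3LYP-D3(BJ)/def2-SVP in the gas phase stands at 41.5 kcal/mol above the minimum at the reactant end of the path; C6-H5 is 1.12 Å long (bond order 0.89), C5-H5 is 2.17 Å long (0.01), C4-C6 is 2.17 Å long (0.14). At 96% of that stretch the path is not yet at its end: the energy there lies 24.2 kcal/mol above the minimum at the product end of the path. The calculation gives a reaction energy in electronic energy between the minima at the two ends of the path at B3LYP-D3(BJ)/def2-SVP in the gas phase that comes to 17.3 kcal/mol.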